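`C[C:6]([CH3:10])=[C:1](C)[CH-:9][N+:5]#[C:3]C#N>>C[C:6](=[CH2:10])/[C:1](C)=[CH:9]\[N:5]=[CH:3]\C#N`

`C[C:6]([CH3:10])=[C:1](C)[CH-:9][N+:5]#[C:3]c1ccc(Br)cc1>>C[C:6](=[CH2:10])/[C:1](C)=[CH:9]\[N:5]=[CH:3]\c1ccc(Br)cc1`

As drawn, from left to right, either reaction is a [1,6] shift of hydrogen from a methyl group, cis to the dipole on the far carbon of the vinyl group, to the nitrile carbon of a C-vinyl nitrile ylide, giving a 2-azatriene.

Everything from the methyl groups to the nitrile carbon is the same in both starting molecules. C6 carries two methyl groups and is double-bonded to C1. One of those methyl carbons is C10, and one of its hydrogens is H10. C1 carries a methyl group of its own and is joined to C9, which has one hydrogen and, as drawn, the negative charge. C9 is joined to N5, which has the positive charge, and a triple bond runs from N5 to C3.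

The bond changes are also shared by the cyano member and the 4-bromophenyl member. The H10-C10 bond breaks and the H10-C3 bond forms. Along the chain, C10-C6 rises to a double bond, C6-C1 drops to a single bond, and C1-C9 rises to a double bond.

One group differs, and it sits on C3. The cyano member has a cyano group there, attached through its carbon. The 4-bromophenyl member has a benzene ring there, attached through one ring carbon, with bromine on the ring carbon opposite. C3 is the atom that takes on H10, which places the changed group directly on an atom that gains a bond.

Each product is a neutral open chain with a methylene end at C10, a double bond from C6 to C10, a double bond from C1 to C9, and a double bond from N5 to C3. C3 now carries the former H10 beside the cyano group or the 4-bromophenyl group.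

No lower barrier is named where the two lie within 1.0 kcal/mol; electronic energy and the gas phase apply to every barrier here; either member's barrier starts from the reactant at its lowest located minimum; one set of geometries, from B3LYP-D3(BJ)/def2-SVP, serves both levels.

The barriers at M06-2X/def2-TZVP are 17.5 kcal/mol for the cyano member and 15.6 kcal/mol for the 4-bromophenyl member; between the two lies a gap of 1.9 kcal/mol, the 4-bromophenyl member being the lower.

For the cyano member the barrier at ωB97M-V/def2-TZVP is 16.6 kcal/mol, for the 4-bromophenyl member it is 14.7 kcal/mol; between the two lies a gap of 1.9 kcal/mol, the 4-bromophenyl member being the lower.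

From M06-2X/def2-TZVP to ωB97M-V/def2-TZVP the cyano member's barrier moves by -0.9 kcal/mol and the 4-bromophenyl member's by -0.9 kcal/mol; the gap, the 4-bromophenyl member's barrier less the cyano member's, stays at -1.9 kcal/mol: unchanged to the tenth.

Over 123 counted pairs, made of 113 reactions of this class, a gap moves by 0.1 kcal/mol in the median where a barrier moves by 0.9 kcal/mol (sizes alone), and by 0.4 kcal/mol or less in eight pairs of ten; the order that is called at M06-2X/def2-TZVP, in 40 pairs, stands at ωB97M-V/def2-TZVP in 38, is turned round in none and is too close to call in 2; the class's count takes in this pair too.

For a further pair of this class, take the gap at M06-2X/def2-TZVP as the estimate of the gap at ωB97M-V/def2-TZVP, usually to within 0.4 kcal/mol; a single barrier is another matter: its median move, 0.9 kcal/mol, is at least twice the gap's, 0.1 kcal/mol; none of these numbers says how accurate either level is.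

For this pair the gap's move is 0.0 kcal/mol: within the 0.4 kcal/mol that covers eight cases of ten; the pair's order holds: the 4-bromophenyl member has the lower barrier at M06-2X/def2-TZVP and at ωB97M-V/def2-TZVP.

How often such an estimate holds was counted on some computed cases of the class; for further cases it may hold less often.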